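Look at the structures before anything else, and tell me which groups you see. Here is the step: `FC(F)(F)O/[CH:3]=[CH:9]/[O:4][CH2:1][CH:2]=[CH2:6]>>FC(F)(F)O[C@H:3]([CH2:6][CH:2]=[CH2:1])[CH:9]=[O:4]`. The trifluoromethoxy group sits on C3, one end of the double bond between C3 and C9. On C9 sits O4, and O4 carries the allyl group: C1 is the methylene bound to oxygen, C2 comes next and C6 is the far methylene end.

What must change? C3-C6 forms and O4-C1 breaks. C9-O4 rises to a double bond and C3-C9 drops to a single bond. C1-C2 rises to a double bond and C2-C6 drops to a single bond. At the transition state the reacting atoms form a ring of six atoms, a chair.

The step drawn here, read from left to right, is a Claisen-type [3,3]-sigmatropic rearrangement of an allyl vinyl or allyl aryl ether, sulfide or amine.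

What would you forecast from the drawing alone? The forecaster reasoned that the oxygen lone pair on C3 would stabilise the character developing at that carbon. It expected a barrier a bit below that of the unsubstituted parent. The forecaster also reasoned that a carbon-carbon sigma bond and a carbonyl pi bond would replace a carbon-oxygen sigma bond and a carbon-carbon pi bond. It expected a clearly downhill step.

So how high is the barrier? First you need the convention. The level is ωB97M-V/def2-TZVP//B3LYP-D3(BJ)/def2-SVP in the gas phase and the energies are given in electronic energy, unless something else is named; a barrier is counted from the reactant at its lowest located minimum. The calculation gives a 32.2 kcal/mol barrier in electronic energy above the reactant at its lowest located minimum at ωB97M-V/def2-TZVP//B3LYP-D3(BJ)/def2-SVP in the gas phase.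

The blind forecast of 25.0 kcal/mol for the barrier in electronic energy above the reactant at its lowest located minimum at ωB97M-V/def2-TZVP//B3LYP-D3(BJ)/def2-SVP in the gas phase was 7.2 kcal/mol too low.

Now walk through the kinds of energy. Zero-point energy is the vibrational energy that a molecule keeps even in its lowest vibrational state. With that term in place, you have a 30.9 kcal/mol barrier in electronic energy with zero-point energy above the reactant at its lowest located minimum at ωB97M-V/def2-TZVP//B3LYP-D3(BJ)/def2-SVP in the gas phase. Next comes a 30.4 kcal/mol barrier in enthalpy above the reactant at its lowest located minimum at ωB97M-V/def2-TZVP//B3LYP-D3(BJ)/def2-SVP in the gas phase. Then you reach a 32.6 kcal/mol barrier in free energy (harmonic, 1 atm) above the reactant at its lowest located minimum at ωB97M-V/def2-TZVP//B3LYP-D3(BJ)/def2-SVP in the gas phase. The standard state comes next, with a 32.6 kcal/mol barrier in free energy (harmonic, 1 M) above the reactant at its lowest located minimum at ωB97M-V/def2-TZVP//B3LYP-D3(BJ)/def2-SVP in the gas phase. Treat the low modes differently and you have a 31.9 kcal/mol barrier in free energy (low modes after Grimme, 1 atm) above the reactant at its lowest located minimum at ωB97M-V/def2-TZVP//B3LYP-D3(BJ)/def2-SVP in the gas phase. The same treatment at the other standard state brings a 31.9 kcal/mol barrier in free energy (low modes after Grimme, 1 M) above the reactant at its lowest located minimum at ωB97M-V/def2-TZVP//B3LYP-D3(BJ)/def2-SVP in the gas phase.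

What if you keep the geometries and change the method? Keeping the structures of the saddle point and of the minima on both sides as B3LYP-D3(BJ)/def2-SVP gave them, the barrier in electronic energy above the reactant at its lowest located minimum in the gas phase is 26.1 kcal/mol at B3LYP-D3(BJ)/def2-SVP, 27.1 kcal/mol at B3LYP/6-31G(d), 31.8 kcal/mol at M06-2X/6-311+G(d,p), 28.3 kcal/mol at PBE0-D3(BJ)/def2-TZVP and 32.2 kcal/mol at ωB97M-V/def2-TZVP. And the shifts, one at a time? Going from B3LYP-D3(BJ)/def2-SVP to M06-2X/6-311+G(d,p)//B3LYP-D3(BJ)/def2-SVP, in electronic energy in the gas phase, raises the barrier, counted from the reactant at its lowest located minimum, by 5.7 kcal/mol. In the same way, going from B3LYP-D3(BJ)/def2-SVP to PBE0-D3(BJ)/def2-TZVP//B3LYP-D3(BJ)/def2-SVP, in electronic energy in the gas phase, raises the barrier, counted from the reactant at its lowest located minimum, by 2.2 kcal/mol.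

Last, the continuum models. Going from the gas phase to a conductor-like polarizable continuum model of acetonitrile at B3LYP-D3(BJ)/def2-SVP, in electronic energy, moves the barrier, counted from the reactant at its lowest located minimum, by 0.5 kcal/mol, which counts as about the same, and going from the gas phase to the SMD (solvation model based on density) continuum model of acetonitrile at B3LYP-D3(BJ)/def2-SVP, in electronic energy, moves the barrier, counted from the reactant at its lowest located minimum, by 0.5 kcal/mol, which counts as about the same. Next, going from the gas phase to a conductor-like polarizable continuum model of toluene at B3LYP-D3(BJ)/def2-SVP, in electronic energy, moves the barrier, counted from the reactant at its lowest located minimum, by 0.3 kcal/mol, which counts as about the same, and going from the gas phase to the SMD (solvation model based on density) continuum model of toluene at B3LYP-D3(BJ)/def2-SVP, in electronic energy, moves the barrier, counted from the reactant at its lowest located minimum, by 0.6 kcal/mol, which counts as about the same.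

Where does the step lead? The step ends with a reaction energy in electronic energy between the minima at the two ends of the path at B3LYP-D3(BJ)/def2-SVP in the gas phase that comes to -16.0 kcal/mol. It also shows a reaction energy in electronic energy between the minima at the two ends of the path at ωB97M-V/def2-TZVP//B3LYP-D3(BJ)/def2-SVP in the gas phase that comes to -16.5 kcal/mol. The calculation adds a reaction energy in electronic energy between the separate, relaxed molecules of the two sides at ωB97M-V/def2-TZVP//B3LYP-D3(BJ)/def2-SVP in the gas phase that comes to -20.3 kcal/mol.

The blind forecast of -18.0 kcal/mol for the reaction energy in electronic energy between the separate, relaxed molecules of the two sides at ωB97M-V/def2-TZVP//B3LYP-D3(BJ)/def2-SVP in the gas phase was 2.3 kcal/mol too high.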